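Start with the groups in this reaction as drawn: `COC(=O)O[C@@H]1C[C@H:9]2[C:4](C(=O)OC)=[CH:8][C@@H:6]1[C:2](=O)[O:5]2>>COC(=O)O[C@@H]1C[CH:9]=[C:4](C(=O)OC)[CH:8]=[CH:6]1.O=[C:2]=[O:5]`. C4 carries a methyl ester and stands in a ring double bond to C8, which bears one hydrogen and no group. C4 is joined on its other side to C9, a ring carbon with one hydrogen and the ring oxygen O5. C6, the other neighbour of C8, has one hydrogen and the carbonyl carbon C2. Next to C6 stands the ring carbon that holds the methyl carbonate group through an oxygen, and a methylene links that carbon to C9. The reactant is a lactone: C2 bears the carbonyl oxygen and O5, and the two atoms C2 and O5 link C6 to C9 across a ring of six carbons. In the reaction C6-C2 breaks and C9-O5 breaks, and C2 departs with its two oxygens as carbon dioxide, in which O5-C2 rises to a double bond. In the carbon ring, C8-C4 drops to a single bond, and C6-C8 and C4-C9 each rise to a double bond. The ring comes out as a cyclohexadiene, with C6 and C9 each an alkene carbon bearing one hydrogen. The numbers of 57 reactions of our own computing, each, as drawn, a retro-Diels-Alder loss of carbon dioxide from the bicyclic adduct of a 2-pyrone and an alkene, stand together on a card (a summary in numbers, counted over reactions of one class) of this reaction's class; without exception they start from the adduct of 2-pyrone, methyl 2-pyrone-3-carboxylate or methyl 2-pyrone-5-carboxylate, and a monosubstituted alkene. The level is ωB97M-V/def2-TZVP//B3LYP-D3(BJ)/def2-SVP in the gas phase, the energies are electronic, and a barrier counts from the minimum at the reactant end of the path. The card's median barrier is 38.5 kcal/mol, and eight of ten of its barriers lie between 35.9 kcal/mol and 39.8 kcal/mol. Estimating each member by the median of all the others gives a mean absolute error of 1.1 kcal/mol, and 81% of the members come out within two kcal/mol. Made without this reaction, the estimate is 38.5 kcal/mol. 37.7 kcal/mol is the barrier from this reaction's own calculation. Among the card's barriers this one lies inside the span that holds eight of ten. Estimate and calculation lie 0.8 kcal/mol apart, the estimate too high; on the mean the card errs by 1.1 kcal/mol, so this miss is the smaller. At the saddle point, C6-C2: between 1.79 Å and 1.84 Å in eight of ten of the card's reactions, 1.83 Å by the card's estimate, 1.84 Å in the calculation; C9-O5: between 2.12 Å and 2.19 Å in eight of ten of the card's reactions, 2.14 Å by the card's estimate, 2.12 Å in the calculation.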